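`O=[c:3]1[o:8][c:2](-c2ccccc2)[n:1][n:7]1-c1cccnc1`

Two aromatic rings sit on the reacting atoms: a phenyl group on C2 and a pyridine ring on N7, the latter attached through the carbon next but one to the pyridine nitrogen. The reaction as drawn is `O=[c:3]1[o:8][c:2](-c2ccccc2)[n:1][n:7]1-c1cccnc1>>O=[C:3]=[O:8].c1ccc([C:2]#[N+:1][N-:7]c2cccnc2)cc1`. As drawn, from left to right, this step is a loss of carbon dioxide from a 1,3,4-oxadiazol-2(3H)-one to a nitrile imine.

The reactant contains a five-membered ring whose atoms run in the sequence C3, O8, C2, N1, N7, with N7 bonded back to C3. C3 is the carbonyl carbon of this ring: it carries an oxygen outside the ring and has O8 and N7 as its ring neighbours. O8 is the ring oxygen and links C3 to C2. C2 bears the phenyl group and, as drawn, has a double bond to N1. N1 carries no substituent, and its only neighbours are C2 and N7. N7 bears the pyridine ring and has single bonds to N1 and C3.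

Two ring bonds break, C2-O8 and N7-C3. These two cuts divide the ring into a two-atom part, C3 and O8, and a three-atom chain, C2, N1 and N7. The two-atom part, with the carbonyl oxygen on C3, leaves as carbon dioxide, and C3-O8 rises to a double bond. The chain is open in the product: C2 and N1 are joined by a triple bond, N1 bears a formal positive charge and N7 a formal negative charge. The phenyl group stays on C2 and the pyridine ring on N7.

Both barriers are electronic energies in the gas phase, counted from the reactant at its lowest located minimum, on geometries from B3LYP-D3(BJ)/def2-SVP. At B3LYP-D3(BJ)/def2-SVP this step's barrier is 52.5 kcal/mol, at B3LYP-D3(BJ)/def2-TZVP 49.7 kcal/mol: a move by -2.8 kcal/mol. Over 35 steps of the class, computed alike, that change has a median of -2.8 kcal/mol; its middle eight tenths run from -3.3 kcal/mol to -2.5 kcal/mol: this step lies inside that span. Add the class's median to a barrier at B3LYP-D3(BJ)/def2-SVP: in eight of ten or more of these steps the sum lay within 0.5 kcal/mol of the barrier at B3LYP-D3(BJ)/def2-TZVP; on a next step of the class allow for as much. Tried on this step: 49.7 kcal/mol expected, 49.7 kcal/mol found at B3LYP-D3(BJ)/def2-TZVP: off by 0.0 kcal/mol, inside the allowance. This step's barrier is better taken from ωB97M-V/def2-TZVP, which on the same geometries gives 59.2 kcal/mol.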